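Let us start with the left side of the board. `C[C:6]#[CH:2]` carries a methyl group on C6 and a hydrogen on C2, and these two carbons are the ends of the triple bond. `C[Si](C)(C)C[S:4][OH:5]` carries a trimethylsilylmethyl group on S4, and next to S4 sits O5, which holds H5. The right side of the board is `C[Si](C)(C)C[S@:4]([C:6](C)=[CH2:2])=[O:5]`. Reading across the arrow, the C2-H5 bond forms, the C6-S4 bond forms, and the O5-H5 bond breaks. C6 keeps its methyl group, and S4 keeps its trimethylsilylmethyl group and O5.

The step drawn here, read from left to right, is a syn addition of a sulfenic acid to an alkyne over five centres, giving the vinyl sulfoxide.

Now we ask what we mean by the barrier of this step. Which kind of energy do we quote? From which starting point do we count? How far apart do the answers lie for one and the same saddle point?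

We need an energy at this stage, and we fix the convention: here the level is ωB97M-V/def2-TZVP//B3LYP-D3(BJ)/def2-SVP in the gas phase, energies are told in electronic energy and a barrier is measured from the separated molecules, save where something else is named. We begin with the bare electronic energy, where the saddle point has a barrier that comes to 12.9 kcal/mol in electronic energy above the separated molecules at ωB97M-V/def2-TZVP//B3LYP-D3(BJ)/def2-SVP in the gas phase. Next we bring in the vibrations at zero point, and the board shows a barrier that comes to 11.6 kcal/mol in electronic energy with zero-point energy above the separated molecules at ωB97M-V/def2-TZVP//B3LYP-D3(BJ)/def2-SVP in the gas phase. The enthalpy entry is a barrier that comes to 10.8 kcal/mol in enthalpy above the separated molecules at ωB97M-V/def2-TZVP//B3LYP-D3(BJ)/def2-SVP in the gas phase.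

The next entry is the quantity that enters a rate constant: the work needed, at fixed temperature and pressure, to bring the starting state to the saddle point, thermal motion included. For our step the calculation arrives at a barrier that comes to 22.9 kcal/mol in free energy (harmonic, 1 atm) above the separated molecules at ωB97M-V/def2-TZVP//B3LYP-D3(BJ)/def2-SVP in the gas phase. Seen as a shift, going from electronic energy to free energy (harmonic, 1 atm) at B3LYP-D3(BJ)/def2-SVP in the gas phase raises the barrier, counted from the separated molecules, by 10.0 kcal/mol. Then we change the treatment of the low modes, and the entry becomes a barrier that comes to 23.5 kcal/mol in free energy (low modes after Grimme, 1 atm) above the separated molecules at ωB97M-V/def2-TZVP//B3LYP-D3(BJ)/def2-SVP in the gas phase. We turn to the standard state and write a barrier that comes to 21.0 kcal/mol in free energy (harmonic, 1 M) above the separated molecules at ωB97M-V/def2-TZVP//B3LYP-D3(BJ)/def2-SVP in the gas phase. Both choices at once bring us to a barrier that comes to 21.6 kcal/mol in free energy (low modes after Grimme, 1 M) above the separated molecules at ωB97M-V/def2-TZVP//B3LYP-D3(BJ)/def2-SVP in the gas phase.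

Up to here every entry counts from the separated molecules. The two partners also form a complex, and that minimum at the reactant end of the path is a second starting point. Counting from it, we find a barrier that comes to 19.7 kcal/mol in electronic energy above the complex of the two partners at ωB97M-V/def2-TZVP//B3LYP-D3(BJ)/def2-SVP in the gas phase. The free-energy column from the same starting point holds a barrier that comes to 19.8 kcal/mol in free energy (harmonic, 1 atm) above the complex of the two partners at ωB97M-V/def2-TZVP//B3LYP-D3(BJ)/def2-SVP in the gas phase. How far apart do the two zeros lie? Counted from the complex of the two partners the barrier in electronic energy at B3LYP-D3(BJ)/def2-SVP in the gas phase is 9.3 kcal/mol higher than counted from the separated molecules. The depth of the complex is no sharp number here: in a double-zeta basis close partners borrow each other's basis functions, and that lowers both the complex and the transition state by a few kcal/mol against the separated molecules.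

Where does the step lead? We write a reaction energy that comes to -18.0 kcal/mol in electronic energy between the minima at the two ends of the path at B3LYP-D3(BJ)/def2-SVP in the gas phase. We finish with a reaction energy that comes to -24.2 kcal/mol in electronic energy between the minima at the two ends of the path at ωB97M-V/def2-TZVP//B3LYP-D3(BJ)/def2-SVP in the gas phase.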